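`Br[c:2]1[cH:5][cH:1]o[cH:6]1.NC(=O)[CH:3]=[CH2:9]`

Two bonds have to be made in this step, C1-C3 and C6-C9, and no bond is broken outright. The labelled equation is `Br[c:2]1[cH:5][cH:1]o[cH:6]1.NC(=O)[CH:3]=[CH2:9]>>NC(=O)[C@H:3]1[C@@H:1]2O[C@@H:6]([C:2](Br)=[CH:5]2)[CH2:9]1`. In the furan `Br[c:2]1[cH:5][cH:1]o[cH:6]1`, C1 and C6 are the two ring carbons next to the oxygen; bromine is attached to C2, which is the neighbour of C6, and C5 links C2 to C1. In acrylamide, `NC(=O)[CH:3]=[CH2:9]`, C3 carries the amide group and C9 is the methylene end. Within the ring of the furan, C1-C5 drops to a single bond and C2-C6 drops to a single bond, while C5-C2 rises to a double bond. In the alkene, C3-C9 drops to a single bond. The product `NC(=O)[C@@H:3]1[CH2:9][C@H:6]2O[C@@H:1]1[CH:5]=[C:2]2Br` is an oxygen-bridged bicycle that keeps the bromine on the remaining double bond. The amide-bearing carbon ends up next to C1, on the side of the bridge remote from the brominated carbon.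

At the saddle point the reacting atoms form a ring of six, and the approach is endo, with the amide s-cis. The saddle point and the minima on both sides were optimised at B3LYP-D3(BJ)/def2-SVP in the gas phase; every other level enters as a single point on those structures.

What remains open is a matter of numbers. How high is the barrier, and how does the answer depend on the level at which it is evaluated? What does the dispersion term contribute at the geometry's own level? A convention is needed before any energy is quoted: what follows is electronic energy at B3LYP-D3(BJ)/def2-SVP in the gas phase wherever nothing else is named, with each barrier counted from the separated molecules.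

The dispersion term comes first: at B3LYP-D3(BJ)/def2-SVP, in electronic energy, the D3(BJ) dispersion term lowers the barrier, counted from the separated molecules, by 9.1 kcal/mol. The other levels are then taken in the order of their names. For the first of them, going from B3LYP-D3(BJ)/def2-SVP to M06-2X/def2-TZVP//B3LYP-D3(BJ)/def2-SVP, in electronic energy in the gas phase, raises the barrier, counted from the separated molecules, by 3.3 kcal/mol. For the next, going from B3LYP-D3(BJ)/def2-SVP to ωB97M-V/def2-TZVP//B3LYP-D3(BJ)/def2-SVP, in electronic energy in the gas phase, raises the barrier, counted from the separated molecules, by 3.7 kcal/mol. One further functional appears with two basis sets. With the one shared by the optimisation, going from B3LYP-D3(BJ)/def2-SVP to ωB97X-D/def2-SVP//B3LYP-D3(BJ)/def2-SVP, in electronic energy in the gas phase, raises the barrier, counted from the separated molecules, by 2.7 kcal/mol. With the other, going from B3LYP-D3(BJ)/def2-SVP to ωB97X-D/def2-TZVP//B3LYP-D3(BJ)/def2-SVP, in electronic energy in the gas phase, raises the barrier, counted from the separated molecules, by 5.7 kcal/mol.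

These are differences for one saddle point, and a review can quote them only as such. The barriers themselves are set side by side here: with the saddle point and the minima on both sides kept as optimised at B3LYP-D3(BJ)/def2-SVP, the barrier in electronic energy above the separated molecules in the gas phase comes to 13.0 kcal/mol at B3LYP-D3(BJ)/def2-SVP, 22.1 kcal/mol at B3LYP/def2-SVP, 16.3 kcal/mol at M06-2X/def2-TZVP, 16.7 kcal/mol at ωB97M-V/def2-TZVP, 15.7 kcal/mol at ωB97X-D/def2-SVP and 18.7 kcal/mol at ωB97X-D/def2-TZVP.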